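Bonds to make and break, read off `O=[C:1]1[CH:3]=[C:5](F)[C@H:8]1Cl>>O=[C:1]=[CH:3]/[C:5](F)=[CH:8]\Cl`: C1-C8 breaks, and no new pair of atoms gets joined. The remaining changes fall on bonds that are already there. C1-C3 rises to a double bond, C5-C8 rises to a double bond, and C3-C5 drops to a single bond.

As drawn, from left to right, this step is an electrocyclic ring opening of a cyclobutenone to a vinylketene.

Now the drawing itself, atom by atom. The reactant is a four-membered ring. Its ring atoms are C1, C3, C5 and C8. C1 carries the carbonyl oxygen, C3 a hydrogen, C5 the fluorine, and C8 the chlorine and a hydrogen. C8 is also the stereocentre of the reactant. The ring bond that goes, C1-C8, joins the carbonyl carbon to the carbon bearing the chlorine. On the right of the arrow there is no ring left: an open chain runs from the oxygen through C1, C3 and C5 to C8. Both halogens stay on the atoms that held them, and the carbon-oxygen double bond is drawn on both sides. C1 ends up with double bonds to its two neighbours, the oxygen and C3, and the single bond C3-C5 stands between two double bonds.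

What is open? How high is the barrier? Where does the transition state lie in the stretch of the path in which the bonds change? Does the path run in one stage? And how do the two ends of the path stand against each other in energy?

Conventions for my later self: unless something else is named, an energy here is an electronic energy at B3LYP-D3(BJ)/def2-SVP in the gas phase, and a barrier is counted from the minimum at the reactant end of the path. Also, by bond order is meant the Wiberg bond order in the IAO basis, by charge the IAO charge.

On the shape of the whole thing, the path runs in one stage.

The thing to look at on the climb is the distance between C1 and C8, the bond that breaks. At 26% of the stretch of the path in which the bonds change the electronic energy at B3LYP-D3(BJ)/def2-SVP in the gas phase is 19.7 kcal/mol above the minimum at the reactant end of the path, with C1-C8 at 1.88 Å (bond order 0.67). Stay with that bond. At what place along the stretch does it pass the midpoint of its change? C1-C8 is half changed at 47% of the stretch of the path in which the bonds change.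

Next comes the saddle point, the top of the climb. The transition state comes at 56% of that stretch, and judged by how far the bond changes have come, the transition state is late. How high is that top? The climb to the transition state comes out as a barrier in electronic energy above the minimum at the reactant end of the path at B3LYP-D3(BJ)/def2-SVP in the gas phase that comes to 27.4 kcal/mol. Beside it stands a barrier in electronic energy above the minimum at the reactant end of the path at ωB97M-V/def2-TZVP//B3LYP-D3(BJ)/def2-SVP in the gas phase that comes to 30.3 kcal/mol.

Beyond the saddle point, keep an eye on the same distance and on the energy. At 72% of the stretch of the path in which the bonds change the electronic energy at B3LYP-D3(BJ)/def2-SVP in the gas phase is 25.0 kcal/mol above the minimum at the reactant end of the path, with C1-C8 at 2.31 Å (bond order 0.23). At 72% of that stretch the path is not yet at its end: the energy there lies 30.3 kcal/mol above the minimum at the product end of the path. The step as a whole carries a reaction energy of -5.3 kcal/mol in electronic energy between the minima at the two ends of the path at B3LYP-D3(BJ)/def2-SVP in the gas phase.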